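In `FC(F)(F)c1cccc([C:4]2=[CH:8][C@H:6]([SiH3:3])[CH:1]=[CH:9]2)c1>>FC(F)(F)c1cccc([C:4]2=[CH:9][C@@H:1]([SiH3:3])[CH:6]=[CH:8]2)c1` the bond to make is Si3-C1 and the bond to break is Si3-C6. The silyl group starts on C6, in a five-membered carbon ring made up of C4, C8, C6, C1 and C9, and the aryl ring with its trifluoromethyl group stands on C4. C1 is bonded directly to C6, so the silyl group ends up on the neighbouring ring carbon. The drawn double bonds shift with it: C6-C8 rises to a double bond and C9-C4 rises to a double bond, while C1-C9 drops to a single bond and C4-C8 drops to a single bond. Read as drawn, the product is the mirror image of the reactant. As drawn, from left to right, this step is a [1,5]-sigmatropic shift of a silyl group around a cyclopentadiene ring.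

What I want to know as a bench chemist is plain. How high is the barrier for this move, what separates the two sides in energy, and how far do those figures differ from level to level? The saddle point and the minima on both sides were optimised at B3LYP-D3(BJ)/def2-SVP in the gas phase, and each other level named here is a single point on those structures. Unless something else is named, an energy here is an electronic energy at B3LYP-D3(BJ)/def2-SVP in the gas phase, and a barrier is counted from the reactant at its lowest located minimum.

For the silyl group passing from C6 to C1, the calculation arrives at a barrier in electronic energy above the reactant at its lowest located minimum at B3LYP-D3(BJ)/def2-SVP in the gas phase that comes to 14.2 kcal/mol. Between the two sides it finds a 0.0 kcal/mol reaction energy in electronic energy between the separate, relaxed molecules of the two sides at B3LYP-D3(BJ)/def2-SVP in the gas phase.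

The first change touches the basis set alone. Here the climb comes out as a barrier in electronic energy above the reactant at its lowest located minimum at B3LYP-D3(BJ)/def2-TZVP//B3LYP-D3(BJ)/def2-SVP in the gas phase that comes to 14.1 kcal/mol. The two sides show a 0.0 kcal/mol reaction energy in electronic energy between the separate, relaxed molecules of the two sides at B3LYP-D3(BJ)/def2-TZVP//B3LYP-D3(BJ)/def2-SVP in the gas phase. Set against the geometry's own level, going from B3LYP-D3(BJ)/def2-SVP to B3LYP-D3(BJ)/def2-TZVP//B3LYP-D3(BJ)/def2-SVP, in electronic energy in the gas phase, moves the barrier, counted from the reactant at its lowest located minimum, by 0.1 kcal/mol, which counts as about the same.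

The second change keeps the basis set of the geometry's own level and replaces the functional. This calculation yields a barrier in electronic energy above the reactant at its lowest located minimum at ωB97X-D/def2-SVP//B3LYP-D3(BJ)/def2-SVP in the gas phase that comes to 14.1 kcal/mol. For the two sides there is a 0.0 kcal/mol reaction energy in electronic energy between the separate, relaxed molecules of the two sides at ωB97X-D/def2-SVP//B3LYP-D3(BJ)/def2-SVP in the gas phase. In direct comparison, going from B3LYP-D3(BJ)/def2-SVP to ωB97X-D/def2-SVP//B3LYP-D3(BJ)/def2-SVP, in electronic energy in the gas phase, moves the barrier, counted from the reactant at its lowest located minimum, by 0.1 kcal/mol, which counts as about the same.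

The two remaining levels differ from the geometry's own in both functional and basis set. Taking the silyl move again, on the same geometries there is a barrier in electronic energy above the reactant at its lowest located minimum at ωB97M-V/def2-TZVP//B3LYP-D3(BJ)/def2-SVP in the gas phase that comes to 12.7 kcal/mol. The two sides come with a 0.0 kcal/mol reaction energy in electronic energy between the separate, relaxed molecules of the two sides at ωB97M-V/def2-TZVP//B3LYP-D3(BJ)/def2-SVP in the gas phase. As a shift, going from B3LYP-D3(BJ)/def2-SVP to ωB97M-V/def2-TZVP//B3LYP-D3(BJ)/def2-SVP, in electronic energy in the gas phase, lowers the barrier, counted from the reactant at its lowest located minimum, by 1.5 kcal/mol.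

The last level on my list leaves us with a barrier in electronic energy above the reactant at its lowest located minimum at M06-2X/6-31G(d)//B3LYP-D3(BJ)/def2-SVP in the gas phase that comes to 12.1 kcal/mol. Its figure for the two sides is a 0.0 kcal/mol reaction energy in electronic energy between the separate, relaxed molecules of the two sides at M06-2X/6-31G(d)//B3LYP-D3(BJ)/def2-SVP in the gas phase. As a shift, going from B3LYP-D3(BJ)/def2-SVP to M06-2X/6-31G(d)//B3LYP-D3(BJ)/def2-SVP, in electronic energy in the gas phase, lowers the barrier, counted from the reactant at its lowest located minimum, by 2.1 kcal/mol.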